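The bond to be made in `CCOC(=O)[C:1](/[CH:8]=[CH:6]\[CH:4]=[CH2:5])=[C:2]=O>>CCOC(=O)[C:1]1=[CH:8][CH:6]=[CH:4][CH2:5][C:2]1=O` is C2-C5, between the ketene carbon C2 and the methylene end C5 of the chain, while C2-C1, C8-C6 and C4-C5 each drop to a single bond. The step drawn here, read from left to right, is a six-electron ring closure of a dienylketene to a cyclohexa-2,4-dienone. In the reactant, `[CH2:5]=[CH:4]/[CH:6]=[CH:8]\[C:1](=[C:2]=O)C(=O)OCC`, C2 is doubly bound to its oxygen and to C1. C1 bears the ethyl ester group and the chain C8, C6, C4, C5, which has double bonds at C8-C6 and C4-C5. As drawn, C1 and C4 stand cis across C8-C6, and this places the chain end C5 on the same side as the ketene unit. In the same step, C1-C8 rises to a double bond and C6-C4 rises to a double bond. The product, `CCOC(=O)[C:1]1=[CH:8][CH:6]=[CH:4][CH2:5][C:2]1=O`, has a new six-membered carbocycle. In it, C2 is a ring ketone carbon bearing its oxygen and bonded to C1 and C5, and C5 is a ring methylene. On geometries from B3LYP-D3(BJ)/def2-SVP throughout: electronic energies in the gas phase, with barriers from the reactant at its lowest located minimum. Between B3LYP/def2-SVP and B3LYP-D3(BJ)/def2-SVP this step's barrier moves by -1.9 kcal/mol: from 13.0 kcal/mol to 11.1 kcal/mol. Of its class 115 steps are computed alike: for them that move has a median of -2.0 kcal/mol, and eight of ten lie between -3.6 kcal/mol and -1.0 kcal/mol: this step lies inside that span. What carries over to a next step computed alike is the barrier at B3LYP/def2-SVP plus the class's median, with an allowance of 1.6 kcal/mol, as an estimate of the barrier at B3LYP-D3(BJ)/def2-SVP: the sum lay that near in eight of ten or more of the steps counted. 1.9 kcal/mol is this step's miss with nothing added, 0.1 kcal/mol its miss with the median added (13.0 kcal/mol gives 11.0 kcal/mol, against 11.1 kcal/mol at B3LYP-D3(BJ)/def2-SVP); the second is within the allowance. The 115 steps counted include this step.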